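`O=[N+]([O-])/[CH:9]=[CH:7]/[CH:4]=[CH2:5].FC(F)[CH:8]=[O:1]`

Which atoms carry the change? At the saddle point six reacting atoms form a ring: C9, C7, C4 and C5 of the chain that bears the nitro group, with C8 and O1 of the aldehyde. The reaction as drawn is `O=[N+]([O-])/[CH:9]=[CH:7]/[CH:4]=[CH2:5].FC(F)[CH:8]=[O:1]>>O=[N+]([O-])[C@@H:9]1[CH:7]=[CH:4][CH2:5][C@H:8](C(F)F)[O:1]1`. The step drawn here, read from left to right, is a hetero-Diels-Alder reaction of a diene with a heterodienophile. What does the drawing demand of those atoms? The new bonds are C5-C8 and C9-O1. C8-O1 drops to a single bond, C5-C4 drops to a single bond, and C7-C9 drops to a single bond, while C4-C7 rises to a double bond. The shape at the saddle point is endo. The saddle point and the minima on both sides were optimised at B3LYP-D3(BJ)/def2-SVP, and every other level here is a single point on those geometries.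

A careful reader now has two open questions. How high is the barrier? And how much does that number differ from one level to another? Unless something else is named, an energy here is an electronic energy at B3LYP-D3(BJ)/def2-SVP in the gas phase and a barrier is counted from the separated molecules.

Start with the levels that keep the basis set of the reference. What does a second functional do? With B3LYP-D3(BJ)/def2-SVP as the reference, PBE0-D3(BJ)/def2-SVP//B3LYP-D3(BJ)/def2-SVP gives a barrier, counted from the separated molecules, that is 2.3 kcal/mol lower, in electronic energy in the gas phase. A third functional on that basis set is the next thing to check, and here with B3LYP-D3(BJ)/def2-SVP as the reference, ωB97X-D/def2-SVP//B3LYP-D3(BJ)/def2-SVP gives a barrier, counted from the separated molecules, that is 3.1 kcal/mol higher, in electronic energy in the gas phase. What happens when that third functional stays and the basis set changes? For the first such change, with B3LYP-D3(BJ)/def2-SVP as the reference, ωB97X-D/6-311+G(d,p)//B3LYP-D3(BJ)/def2-SVP gives a barrier, counted from the separated molecules, that is 6.4 kcal/mol higher, in electronic energy in the gas phase. For the second, with B3LYP-D3(BJ)/def2-SVP as the reference, ωB97X-D/def2-TZVP//B3LYP-D3(BJ)/def2-SVP gives a barrier, counted from the separated molecules, that is 8.1 kcal/mol higher, in electronic energy in the gas phase.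

A shift by itself leaves the height of the barrier open, and so each height has to be seen. The calculation gives a 16.2 kcal/mol barrier in electronic energy above the separated molecules at B3LYP-D3(BJ)/def2-SVP in the gas phase as the reference. The second functional brings a 13.9 kcal/mol barrier in electronic energy above the separated molecules at PBE0-D3(BJ)/def2-SVP//B3LYP-D3(BJ)/def2-SVP in the gas phase. The third functional shows a 19.3 kcal/mol barrier in electronic energy above the separated molecules at ωB97X-D/def2-SVP//B3LYP-D3(BJ)/def2-SVP in the gas phase. Its first change of basis set yields a 22.6 kcal/mol barrier in electronic energy above the separated molecules at ωB97X-D/6-311+G(d,p)//B3LYP-D3(BJ)/def2-SVP in the gas phase. Its second change of basis set yields a 24.3 kcal/mol barrier in electronic energy above the separated molecules at ωB97X-D/def2-TZVP//B3LYP-D3(BJ)/def2-SVP in the gas phase.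

One more thing has to be known: what separates the two ends of the step, product against reactants? The reference level yields a -35.9 kcal/mol reaction energy in electronic energy between the separate, relaxed molecules of the two sides at B3LYP-D3(BJ)/def2-SVP in the gas phase. Next stands a -44.4 kcal/mol reaction energy in electronic energy between the separate, relaxed molecules of the two sides at PBE0-D3(BJ)/def2-SVP//B3LYP-D3(BJ)/def2-SVP in the gas phase. The third functional on the same basis set brings a -41.6 kcal/mol reaction energy in electronic energy between the separate, relaxed molecules of the two sides at ωB97X-D/def2-SVP//B3LYP-D3(BJ)/def2-SVP in the gas phase. Its first change of basis set shows a -33.6 kcal/mol reaction energy in electronic energy between the separate, relaxed molecules of the two sides at ωB97X-D/6-311+G(d,p)//B3LYP-D3(BJ)/def2-SVP in the gas phase. Its second change of basis set shows a -31.9 kcal/mol reaction energy in electronic energy between the separate, relaxed molecules of the two sides at ωB97X-D/def2-TZVP//B3LYP-D3(BJ)/def2-SVP in the gas phase.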